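Student: When someone quotes the barrier of this step, which number do they mean?

Tutor: Start from the drawing, `CC[C+]([CH:1]=[CH2:7])[C:6](c1ccccc1)=[CH2:2]>>CCC1=[C:6](c2ccccc2)[CH2:2][CH2:7][CH+:1]1`, and look at what sits on the reacting atoms. C7 is the methylene end of a vinyl group, and C1 is the carbon that joins that group to the cationic centre. C2 is a second methylene end, on C6, and C6 carries the phenyl group. The cationic centre itself also bears an ethyl group. C7-C2 is the new bond, C7-C1 drops to a single bond, C6-C2 drops to a single bond, and the bond between C6 and the ethyl-bearing carbon rises to a double bond. The product holds a five-membered ring, with its formal charge on C1.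

The step drawn here, read from left to right, is a 4 pi electrocyclic ring closure of a pentadienyl cation.

So how high is the saddle point, how far does that height move with the kind of energy, and from which point is it counted? Let me fix the terms first: energies are given in electronic energy at ωB97M-V/def2-TZVP//B3LYP-D3(BJ)/def2-SVP in the gas phase, unless something else is named, and a barrier is counted from the reactant at its lowest located minimum. For this closure the calculation finds a barrier in electronic energy above the reactant at its lowest located minimum at ωB97M-V/def2-TZVP//B3LYP-D3(BJ)/def2-SVP in the gas phase that comes to 4.1 kcal/mol.

Now go through the kinds of energy. Zero-point energy brings a barrier in electronic energy with zero-point energy above the reactant at its lowest located minimum at ωB97M-V/def2-TZVP//B3LYP-D3(BJ)/def2-SVP in the gas phase that comes to 4.0 kcal/mol. Enthalpy comes next, with a barrier in enthalpy above the reactant at its lowest located minimum at ωB97M-V/def2-TZVP//B3LYP-D3(BJ)/def2-SVP in the gas phase that comes to 3.4 kcal/mol. Free energy then gives a barrier in free energy (harmonic, 1 atm) above the reactant at its lowest located minimum at ωB97M-V/def2-TZVP//B3LYP-D3(BJ)/def2-SVP in the gas phase that comes to 4.8 kcal/mol.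

The treatment of low modes after Grimme places each vibration's entropy between that of a harmonic oscillator and that of a free rotor, closer to the rotor the softer the vibration, and it leaves zero-point energy and enthalpy harmonic. That treatment yields a barrier in free energy (low modes after Grimme, 1 atm) above the reactant at its lowest located minimum at ωB97M-V/def2-TZVP//B3LYP-D3(BJ)/def2-SVP in the gas phase that comes to 4.5 kcal/mol.

The standard state is the remaining choice. The harmonic treatment at the other state has a barrier in free energy (harmonic, 1 M) above the reactant at its lowest located minimum at ωB97M-V/def2-TZVP//B3LYP-D3(BJ)/def2-SVP in the gas phase that comes to 4.8 kcal/mol. With Grimme's low modes, that state carries a barrier in free energy (low modes after Grimme, 1 M) above the reactant at its lowest located minimum at ωB97M-V/def2-TZVP//B3LYP-D3(BJ)/def2-SVP in the gas phase that comes to 4.5 kcal/mol.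

What about the starting point? The path has a minimum at its reactant end, a starting point of its own, and from there the calculation has a barrier in electronic energy above the minimum at the reactant end of the path at ωB97M-V/def2-TZVP//B3LYP-D3(BJ)/def2-SVP in the gas phase that comes to 4.1 kcal/mol.

And where does the step lead? The step shows a -33.8 kcal/mol reaction energy in electronic energy between the minima at the two ends of the path at ωB97M-V/def2-TZVP//B3LYP-D3(BJ)/def2-SVP in the gas phase. The path shows a -33.5 kcal/mol reaction energy in electronic energy between the minima at the two ends of the path at B3LYP-D3(BJ)/def2-SVP in the gas phase.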